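`CCC(=O)[C:7]1=[CH:2][CH:5]=[CH:4][C@:8]1(C)[CH:3]=O>>CCC(=O)[C:7]1=[C:8](C)[C@@H:4]([CH:3]=O)[CH:5]=[CH:2]1`

`C[C@@:8]1([CH:3]=O)[CH:4]=[CH:5][CH:2]=[C:7]1Cl>>C[C:8]1=[C:7](Cl)[CH:2]=[CH:5][C@H:4]1[CH:3]=O`

Taken from left to right as drawn, the one reaction is a [1,5]-sigmatropic shift of an acyl group around a cyclopentadiene ring and so is the other.

The propanoyl member and the chloro member share one five-membered carbon ring, and each side of each reaction is a single molecule. On the left-hand side of both, the saturated ring carbon is C8, which bears a methyl group and a formyl group whose carbon is C3; the ring double bonds lie between C2 and C7 and between C4 and C5. On the right-hand side, the saturated ring carbon is C4, which bears the formyl group and a hydrogen, and C8 is a doubly bonded ring carbon with the methyl group. The right-hand side has a new bond, C3-C4, and C3-C8 is lost. Within the ring, C8-C7 rises to a double bond and C5-C2 rises to a double bond, while C4-C5 drops to a single bond and C2-C7 drops to a single bond. The one group that is changed stands on C7: a propanoyl group, attached through its carbonyl carbon, in the propanoyl member, and a chlorine atom in the chloro member. On each side, C7 is an end of C8-C7 and of C2-C7, and it is next to C8, an end of the bond that breaks. C8 separates C7 from C4, the ring end of the bond that forms.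

Both reaction energies are defined alike: the difference between the reactant and the product, each at its lowest located minimum, with the left-hand side subtracted; only the level changes; the reaction energies stay electronic and in the gas phase; the structures of reactants and products were optimised once, at B3LYP-D3(BJ)/def2-SVP, and both levels use them; two reaction energies within 1.0 kcal/mol of each other are too close to call; otherwise the more negative one is named as the lower.

The propanoyl member has a reaction energy of 0.8 kcal/mol at M06-2X/def2-TZVP, the chloro member one of -1.7 kcal/mol: the chloro member is lower in reaction energy by 2.5 kcal/mol.

At ωB97M-V/def2-TZVP the reaction energy of the propanoyl member is 0.8 kcal/mol and that of the chloro member -1.6 kcal/mol; the two differ by 2.4 kcal/mol, with the chloro member the lower.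

Run the chloro member's reaction forwards and the propanoyl member's backwards, on paper: the energy of that exchange is the chloro member's reaction energy less the propanoyl member's.

On going from M06-2X/def2-TZVP to ωB97M-V/def2-TZVP the reaction energy of the propanoyl member shifts by 0.0 kcal/mol, the one of the chloro member by +0.1 kcal/mol; that takes the difference from -2.5 kcal/mol to -2.4 kcal/mol: a change of 0.1 kcal/mol.

For this class the count runs over 155 pairs, which draw on 129 reactions: a reaction energy shifts by 0.2 kcal/mol in the median, a difference by 0.1 kcal/mol (sizes only); eight in ten differences change by 0.3 kcal/mol at most; for the 61 pairs that can be ranked at M06-2X/def2-TZVP, the ranking at ωB97M-V/def2-TZVP is the same in 58, reversed in none and too close to call in 3; that count includes this pair.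

On a further pair from this class, take the difference as it stands at M06-2X/def2-TZVP and use that value at ωB97M-V/def2-TZVP: eight pairs out of ten stay within 0.3 kcal/mol; the ranking is kept in 58 of 61 ranked pairs; one reaction energy alone shifts by 0.2 kcal/mol in the median, at least double the 0.1 kcal/mol of a difference; the counts compare one setting with the other and give no verdict on either level.

For this pair the rule is off by 0.1 kcal/mol, a miss within the 0.3 kcal/mol that covers eight pairs in ten; the chloro member stays the lower member, at M06-2X/def2-TZVP and at ωB97M-V/def2-TZVP.

How often such an estimate holds was counted on some computed cases of the class; for further cases it may hold less often.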